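As drawn in `C[C:9]1=[CH:3][C:4](=O)[C@@:7]1(C)C1OCCO1>>C/[C:9]([CH:3]=[C:4]=O)=[C:7](/C)C1OCCO1`, C9 carries a methyl group, C3 carries one hydrogen, C4 carries the carbonyl oxygen, and C7 carries a methyl group and a dioxolane ring, attached through the carbon that stands between the two oxygen atoms of that ring. As drawn, from left to right, this step is an electrocyclic ring opening of a cyclobutenone to a vinylketene. The reactant is a four-membered carbocycle whose ring atoms run C9, C3, C4, C7 and back to C9. Its one ring double bond joins C3 and C9, and the carbonyl carbon C4 stands between C3 and C7. C7 is a quaternary ring carbon and a stereocentre: its four bonds go to C4, C9, the methyl group and the dioxolane ring. The methyl group on C9 therefore sits on an alkene carbon bonded to C7, while C3, with its hydrogen, is bonded to the carbonyl carbon. The dioxolane ring holds none of the bonds that change, and the oxygen stays on C4 on both sides of the arrow. In the step, C4-C7 breaks, and this is the one bond lost. C3-C9 drops to a single bond. C4-C3 rises to a double bond, which gives C4 two double bonds, one to oxygen and one to C3: this is the ketene carbon of an open chain. C9-C7 rises to a double bond, a new alkene whose carbon C7 bears the methyl group and the dioxolane ring and is a stereocentre no more. Counted from the reactant at its lowest located minimum; in this class one molecule passes through the saddle point; all at B3LYP-D3(BJ)/def2-SVP in the gas phase, the geometries and harmonic frequencies too. Added here is the change in zero-point energy, the energy that a molecule's vibrations keep even at absolute zero. In electronic energy 29.5 kcal/mol, with zero-point energy 27.9 kcal/mol: this reaction's correction comes to -1.6 kcal/mol. Over 606 counted reactions of the class: a median of -1.7 kcal/mol, -1.9 kcal/mol to -1.5 kcal/mol for four in five. For a further reaction of the class: its electronic barrier less 1.7 kcal/mol, margin 0.2 kcal/mol: enough in at least four of five counted reactions. What the median correction gives here, 27.8 kcal/mol, misses the computed 27.9 kcal/mol by 0.1 kcal/mol: inside the margin.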